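Student: If I quote a barrier for this rearrangement, how far does the number depend on the level at which it is evaluated?

Tutor: Let us start from the structures, then come to the energies. The reactant is `[H]/[C-:8]=[NH+:5]/[CH:6](C=C)[CH:7]=[CH2:2]`. N5 carries a formal positive charge and a hydrogen, and it is double-bonded to C8, which carries the formal negative charge and one hydrogen. On its other side N5 is single-bonded to C6. C6 is a saturated carbon with two vinyl groups on it. One of them is the pair C7 and C2, with C2 as the methylene end; the other vinyl group takes no part in the bond changes.

The product is `[H]/[N:5]=[CH:8]/[CH2:2]/[CH:7]=[CH:6]/C=C`. Reading one drawing against the other gives four changes. C8-C2 forms. C6-N5 breaks. C7-C2 drops to a single bond. C6-C7 rises to a double bond. In the product C8 is still double-bonded to N5, which is now neutral, and the double bond at C6 stands next to the untouched vinyl group. At the saddle point the reacting atoms N5, C6, C7, C2 and C8 form a ring of five atoms.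

The saddle point and the minima on both sides of it were optimised at B3LYP-D3(BJ)/def2-SVP, and every other level is a single point on those geometries. Two questions are open. How high is the barrier at each level? How much does each level move it against the geometry's own?

Before any energy, the convention: energies are given in electronic energy at B3LYP-D3(BJ)/def2-SVP in the gas phase, unless something else is named, and a barrier is counted from the minimum at the reactant end of the path.

For the climb from the reactant minimum to the saddle point, the calculation gives the following: on the geometries optimised at B3LYP-D3(BJ)/def2-SVP, the saddle point's and those of the minima on both sides, the barrier in electronic energy above the minimum at the reactant end of the path in the gas phase comes to 18.4 kcal/mol at B3LYP-D3(BJ)/def2-SVP, 19.3 kcal/mol at B3LYP/def2-SVP, 24.0 kcal/mol at M06-2X/def2-TZVP and 25.2 kcal/mol at ωB97M-V/def2-TZVP.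

The reaction energies come next. At the geometry's own level the calculation gives a reaction energy in electronic energy between the minima at the two ends of the path at B3LYP-D3(BJ)/def2-SVP in the gas phase that comes to -46.4 kcal/mol. The dispersion-free variant gives a reaction energy in electronic energy between the minima at the two ends of the path at B3LYP/def2-SVP//B3LYP-D3(BJ)/def2-SVP in the gas phase that comes to -47.3 kcal/mol. Next comes a reaction energy in electronic energy between the minima at the two ends of the path at M06-2X/def2-TZVP//B3LYP-D3(BJ)/def2-SVP in the gas phase that comes to -44.6 kcal/mol. The fourth level gives a reaction energy in electronic energy between the minima at the two ends of the path at ωB97M-V/def2-TZVP//B3LYP-D3(BJ)/def2-SVP in the gas phase that comes to -43.8 kcal/mol.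

Now the shifts of the barrier, in the same order of levels. As for the dispersion term, at B3LYP-D3(BJ)/def2-SVP, in electronic energy, the D3(BJ) dispersion term moves the barrier, counted from the minimum at the reactant end of the path, by 0.9 kcal/mol, which counts as about the same. For the third level, set against B3LYP-D3(BJ)/def2-SVP, M06-2X/def2-TZVP//B3LYP-D3(BJ)/def2-SVP raises the barrier, counted from the minimum at the reactant end of the path, by 5.6 kcal/mol, both in electronic energy in the gas phase. For the fourth, set against B3LYP-D3(BJ)/def2-SVP, ωB97M-V/def2-TZVP//B3LYP-D3(BJ)/def2-SVP raises the barrier, counted from the minimum at the reactant end of the path, by 6.8 kcal/mol, both in electronic energy in the gas phase.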